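A: The forecaster could see the structures, the bonds that change, the level, the medium and the question; it could not see a single number of the calculation. The step as drawn is `CC(=O)N(C)[C:6]1=[CH:2][C@@H:7]([B:9]2OCCO2)[CH:4]=[CH:8]1>>CC(=O)N(C)[C:6]1=[CH:8][C@H:4]([B:9]2OCCO2)[CH:7]=[CH:2]1`.

B: What kind of step is that?

A: As drawn, from left to right, this step is a [1,5]-sigmatropic shift of a boryl group around a cyclopentadiene ring. The two sides of this step are mirror images of one molecule, which a drawing without stereo marks does not show: the step is degenerate.

B: Read the structure for me, then.

A: The carbon ring has five members. Going round it, one meets C6, C2, C7, C4 and C8. C6 bears the amide nitrogen, C7 bears B9, and two oxygens are bonded to B9. B9-C7 breaks and B9-C4 forms. In the drawing, C6-C2 and C4-C8 drop to single bonds, while C7-C2 and C8-C6 rise to double bonds.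

B: How would the forecaster get from that drawing to a barrier?

A: It reasoned that the empty p orbital on boron would let B9 bridge C7 and C4. It pictured the diene donating into boron.

B: Did it weigh the substituents as well?

A: It thought the two oxygens on boron would partly fill that orbital and dampen the interaction. The forecaster argued that the nitrogen on C6 would feed density into the ring and pull the barrier down slightly.

B: And what would the geometry of the transition state look like?

A: The forecaster expected B9 roughly midway between C7 and C4. It reasoned that the degenerate step should make B9-C4 and B9-C7 equal in length. It expected both to be stretched beyond a normal boron-carbon single bond. The forecaster concluded that symmetry would make the transition state central by construction.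

B: Then on to the calculation. Where do the energies start?

A: For the energies, unless the sentence names something else, read every energy as electronic energy at PBE0-D3(BJ)/def2-SVP on geometries from B3LYP-D3(BJ)/def2-SVP in the gas phase and every barrier as measured from the minimum at the reactant end of the path. Across the step stands a 0.0 kcal/mol reaction energy at PBE0-D3(BJ)/def2-SVP//B3LYP-D3(BJ)/def2-SVP in the gas phase, in electronic energy, between the minima at the two ends of the path.

B: How high is the climb?

A: The calculation arrives at a barrier of 10.3 kcal/mol at PBE0-D3(BJ)/def2-SVP//B3LYP-D3(BJ)/def2-SVP in the gas phase, in electronic energy, above the minimum at the reactant end of the path. The blind forecast of 12.0 kcal/mol for the barrier in electronic energy above the minimum at the reactant end of the path at PBE0-D3(BJ)/def2-SVP//B3LYP-D3(BJ)/def2-SVP in the gas phase proved 1.7 kcal/mol too high, which counts as a hit.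

B: What lies between the two ends?

A: The path runs in one stage, and its saddle point has a single imaginary frequency of 398i cm-1. Of the stretching of the two forming and breaking bonds in the imaginary mode, B9-C4 makes up 51%.

B: Now the lengths. Take the bond that breaks.

A: For that bond the path shows B9-C7 measuring 1.58 Å at the reactant end of the path and B9-C7 measuring 1.77 Å at the transition state. The forecast of 2.05 Å for B9-C7 proved 0.28 Å too long.

B: And the bond that forms?

A: Here the path shows B9-C4 measuring 1.58 Å at the product end of the path and B9-C4 measuring 1.77 Å at the transition state. The forecast of 2.05 Å for B9-C4 proved 0.28 Å too long.

B: What else does the saddle point carry?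

A: For the electrons, bond orders are Wiberg bond orders in the IAO basis and charges are IAO charges, at B3LYP-D3(BJ)/def2-SVP. The two bonds to boron come to B9-C4 with a bond order of 0.51 at the transition state and B9-C7 with a bond order of 0.52. Around the ring stand C7-C2 with a bond order of 1.29 and C6-C2 with a bond order of 1.41. Next to them come C8-C6 with a bond order of 1.39 and C4-C8 with a bond order of 1.31.

B: What of the charges?

A: Boron shows B9 with a charge of 0.50 e at the reactant end of the path and B9 with a charge of 0.50 e at the transition state. The carbon that boron leaves has C7 with a charge of -0.26 e at the reactant end of the path and C7 with a charge of -0.20 e at the transition state. The carbon that boron reaches has C4 with a charge of -0.13 e at the reactant end of the path and C4 with a charge of -0.20 e at the transition state.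

B: How far along the way is the shift at the saddle point?

A: B9-C4 has covered 54% of the way to its product bond order, and B9-C7 has covered 45% of the way to its product bond order. The two forming and breaking bonds have made 49% of their change in bond order on average. The blind forecast that the transition state would be central holds: the transition state is central.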